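Notes for later. The forecaster had the drawn structures, the bonds that change, the level and the medium. It had no number from the calculation: no energy, no distance, no bond order. The step as drawn: `CC(C)O[C:3]1=[CH:9][CH:7]=[CH:8][C@:4]1(C)[CH:1]=O>>CC(C)O[C@@:3]1([CH:1]=O)[CH:9]=[CH:7][CH:8]=[C:4]1C`.

Reading the left side: the ring has five carbons, C3, C9, C7, C8 and C4. C4 is the saturated one, and it carries a methyl group and the formyl group, whose carbon is C1. C3 carries the isopropoxy oxygen and is double bonded to C9, and C7 is double bonded to C8. On the right side the formyl carbon C1 is bonded to C3, which now bears the isopropoxy oxygen as well. The methyl group stays on C4, and the ring double bonds now join C9 to C7 and C4 to C8.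

The step drawn here, read from left to right, is a [1,5]-sigmatropic shift of an acyl group around a cyclopentadiene ring.

Two things happen at C1: C1-C3 forms and C1-C4 breaks. In the drawing C3-C9 drops to a single bond and C7-C8 drops to a single bond, while C9-C7 rises to a double bond and C4-C8 rises to a double bond.

The forecaster pictured C1 in a bridged arrangement above C3 and C4, roughly equidistant from both. The forecaster reasoned that the carbonyl pi system should accept electron density from the diene there. It reasoned that the isopropoxy group should strengthen the donor character of the diene and help the formyl group arrive. The forecaster expected the alkoxy group to lose its conjugation in the product, which should leave the step mildly uphill. The forecaster reasoned that a slightly uphill step would push the transition state a little toward product. It expected C1-C3 to be marginally shorter than C1-C4. It expected both distances to lie near the range it assumed for a bridging formyl group. It expected a central transition state overall. It guessed a value for the electronic barrier from these same effects.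

Now the calculation, one thing at a time. The path comes first: the path runs in one stage.

Take the forming bond, C1-C3 at 1.55 Å at the product end of the path. The saddle point itself has C1-C3 at 1.92 Å at the transition state. The forecast of 2.14 Å for C1-C3 was 0.22 Å too long.

The bond that goes starts at C1-C4 at 1.53 Å at the reactant end of the path. The optimised saddle point has C1-C4 at 1.98 Å at the transition state. The forecast of 2.20 Å for C1-C4 was 0.22 Å too long.

How far has each bond come? For that, by bond order is meant the Wiberg bond order in the IAO basis, by charge the IAO charge, at B3LYP-D3(BJ)/def2-SVP. The saddle point carries a C1-C3 bond order of 0.40 at the transition state and a C1-C4 bond order of 0.37. On the ring it has a C4-C8 bond order of 1.34 and a C9-C7 bond order of 1.44. Beside them stand a C3-C9 bond order of 1.26 and a C7-C8 bond order of 1.42. As for progress, C1-C3 has made 44% of its change in bond order, and C1-C4 has made 62% of its change in bond order. On average the two forming and breaking bonds stand at 53% of their change in bond order, with a synchronicity of 0.83 at the transition state. The blind forecast that the transition state would be central holds: this is a central transition state.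

On to the energies: here the level is ωB97M-V/def2-TZVP//B3LYP-D3(BJ)/def2-SVP in the gas phase, energies are told in electronic energy and a barrier is measured from the reactant at its lowest located minimum, save where something else is named. Between the two ends, the step carries a reaction energy of 3.9 kcal/mol at ωB97M-V/def2-TZVP//B3LYP-D3(BJ)/def2-SVP in the gas phase, in electronic energy, between the reactant and the product, each at its lowest located minimum.

Two checks come next. At B3LYP-D3(BJ)/def2-SVP, in electronic energy, the SMD (solvation model based on density) continuum model of acetonitrile in place of the gas phase moves the barrier, counted from the reactant at its lowest located minimum, by 0.3 kcal/mol: the two values count as about the same. At B3LYP-D3(BJ)/def2-SVP, in electronic energy, the SMD (solvation model based on density) continuum model of toluene in place of the gas phase moves the barrier, counted from the reactant at its lowest located minimum, by 0.1 kcal/mol: the two values count as about the same.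

Last comes the climb itself. Keeping the structures of the saddle point and of the minima on both sides as B3LYP-D3(BJ)/def2-SVP gave them, the barrier in electronic energy above the reactant at its lowest located minimum in the gas phase is 25.3 kcal/mol at B3LYP-D3(BJ)/def2-SVP, 26.3 kcal/mol at M06-2X/6-31G(d), 24.5 kcal/mol at PBE0-D3(BJ)/def2-SVP, 27.6 kcal/mol at ωB97X-D/def2-SVP and 27.7 kcal/mol at ωB97M-V/def2-TZVP. The blind forecast of 23.0 kcal/mol for the barrier in electronic energy above the reactant at its lowest located minimum at ωB97M-V/def2-TZVP//B3LYP-D3(BJ)/def2-SVP in the gas phase was 4.7 kcal/mol too low.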